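Here is today's step, and start with the groups on its reacting atoms: `CC(=O)[C:1]#[N+:6][N-:5]C.N#C[C:8]#[C:3]C#N>>CC(=O)[c:1]1[n:6][n:5](C)[c:3](C#N)[c:8]1C#N`. What sits on C1? An acetyl group, joined through its carbonyl carbon, and C1 carries no other substituent. What sits on N5? A methyl group. Between these two stands N6, which carries no group of its own. The chain of three atoms reads C1, N6, N5, and as drawn N6 bears the positive formal charge and N5 the negative one. Now look at the other molecule, `N#C[C:8]#[C:3]C#N`. Its carbons C8 and C3 are joined by a triple bond, and each of them bears one cyano group, so the alkyne carries a cyano group at both ends.

The step drawn here, read from left to right, is a 1,3-dipolar cycloaddition of a nitrile imine to an alkyne.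

What has to happen between these two molecules? Read the answer off the connections in `CC(=O)[c:1]1[n:6][n:5](C)[c:3](C#N)[c:8]1C#N`. C1 is now bonded to C8, so the bond C1-C8 forms. N5 is now bonded to C3, so the bond N5-C3 forms. Those are the two new bonds, and this one step makes both of them. Count the ring of the product: five atoms, three carbons and two nitrogens. And what becomes of the triple bonds at the reacting atoms? C1-N6 is a triple bond on the left and a ring bond on the right, and the same goes for C8-C3. Neither of them breaks: the atoms of each pair stay joined.

Where do the groups end up? The acetyl group stays on C1, which now has N6 and C8 as its ring neighbours. The methyl group stays on N5, which stands between N6 and C3. C3 and C8 each keep their cyano group, and these two groups now sit on neighbouring ring atoms. Do the groups themselves take part? The acetyl group, the methyl group and both cyano groups are absent from the list of bonds that change.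

At B3LYP-D3(BJ)/def2-SVP in the gas phase: electronic energies, counted from the complex of the two partners; a bond's progress is the share made of its change in Wiberg bond order between the path's two ends. The step has a barrier of 6.8 kcal/mol and a reaction energy of -99.9 kcal/mol. The saddle point in numbers: C1-C8 2.37 Å (bond order 0.21) and N5-C3 2.30 Å (bond order 0.21). There the two forming bonds have come 16% of their way on the mean; in its class, 149 steps computed alike, the median is 15% and eight of ten lie between 13% and 17%: this step lies at the upper edge of that span, within a point of its end. Of these steps the half with a reaction energy of -107.9 kcal/mol or under has its saddle points at a median of 14%, the other half at 16%: 2 points apart, the more downhill half the less far along, but step by step the tie is weak (a correlation of +0.44 between reaction energy and progress; under +0.50): in this class the two halves do not part clearly; this step is of the less downhill half. Taken class by class, 87 classes computed alike: the classes' saddle points lie at a median of 27% in the third with the most downhill median reaction energies (-107.9 kcal/mol to -31.5 kcal/mol), 39% in the middle third, 51% in the third at the uphill end (-9.5 kcal/mol to +39.7 kcal/mol); this step's class, at -107.9 kcal/mol, belongs to the first third; for related steps textbooks know this direction, the more downhill the earlier the saddle point, as the Hammond postulate. Eight of ten or more of the steps of this step's class keep within 2 points of its median; allow for as much on a next step of the class.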